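On seeing `C[C:4]([CH2:2][O:9][CH:7]=[CH2:3])=[CH2:8]` beside `C[C:4](=[CH2:2])[CH2:8][CH2:3][CH:7]=[O:9]`, the forecaster thought of a shift in which six atoms take part as a puckered ring. The drawn structures give the bookkeeping. O9-C2 breaks and C3-C8 forms. C7-O9 rises to a double bond and C2-C4 rises to a double bond. C3-C7 drops to a single bond and C4-C8 drops to a single bond. The ring of reacting atoms consists of C2, C4, C8, C3, C7 and O9, and a methyl group stands on C4, the middle carbon of the three-carbon fragment.

The forecaster reasoned that this middle position would carry little charge or radical character at the transition state, so that the methyl group should have only a mild effect on the barrier. It thought that the methyl group might stabilise the developing double bond next to it and might take a small amount off the barrier of the unsubstituted parent. The forecaster argued that the vinyl side, which bears no substituent, would add nothing to polarise the step. From this it guessed a barrier, counted from the most stable extended form of the reactant.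

On the look of the transition state, the forecaster reasoned that the gain of a carbonyl group should release much energy and that this would pull the saddle point somewhat toward the reactant side. It held that bond making and bond breaking in the cyclic array would nonetheless be fairly balanced. The forecaster expected a long carbon-carbon contact and a substantially stretched carbon-oxygen bond, with neither change near completion. It concluded that the transition state would be central.

The calculation finds the six reacting atoms in a ring with a chair shape, and the path runs in one stage. The geometry can be followed bond by bond. The ether bond starts with O9-C2 measuring 1.42 Å at the reactant end of the path. At the saddle point the calculation gives 2.34 Å for C3-C8 and 1.92 Å for O9-C2 at the transition state. The new carbon-carbon bond ends with C3-C8 measuring 1.54 Å at the product end of the path.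

How far each bond has gone needs a definition: bond orders are Wiberg bond orders in the IAO basis and charges are IAO charges, at B3LYP-D3(BJ)/def2-SVP. For the two bonds that are made and broken, the calculation gives a bond order of 0.32 for C3-C8 at the transition state and a bond order of 0.44 for O9-C2. In terms of progress, C3-C8 has covered 32% of the way to its product bond order, and O9-C2 has covered 53% of the way to its product bond order. Accordingly, at the transition state, C3-C8 is less advanced than O9-C2. By this measure, bond making and bond breaking are less balanced than the forecaster expected. For the pair as a whole, the two forming and breaking bonds have made 43% of their change in bond order on average at the transition state. The four bonds that connect them in the ring stand between single and double: the calculation gives a bond order of 1.39 for C7-O9 and a bond order of 1.36 for C2-C4, and it gives a bond order of 1.52 for C3-C7 and a bond order of 1.52 for C4-C8.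

The charges speak to the question of polarisation. The calculation shows O9 with a charge of -0.33 e at the reactant end of the path and C2 with a charge of -0.04 e. At the saddle point it shows O9 with a charge of -0.42 e at the transition state and C2 with a charge of -0.13 e.

For the energies a convention is needed: the level is ωB97M-V/def2-TZVP//B3LYP-D3(BJ)/def2-SVP in the gas phase and the energies are given in electronic energy, unless something else is named; a barrier is counted from the reactant at its lowest located minimum. The calculation gives a barrier of 34.1 kcal/mol in electronic energy above the reactant at its lowest located minimum at ωB97M-V/def2-TZVP//B3LYP-D3(BJ)/def2-SVP in the gas phase. Across the whole step it gives a reaction energy of -17.0 kcal/mol in electronic energy between the separate, relaxed molecules of the two sides at ωB97M-V/def2-TZVP//B3LYP-D3(BJ)/def2-SVP in the gas phase.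

The guesses can now be taken one at a time. On the forming bond, the blind forecast of 2.25 Å for C3-C8 at the transition state came out 0.09 Å too short, which counts as a hit. On the breaking bond, the forecast of 1.92 Å for O9-C2 came out exactly right, which counts as a hit. On the place of the saddle point along the path, the blind forecast that the transition state would be central holds: the transition state is central. On the energy, the blind forecast of 27.0 kcal/mol for the barrier in electronic energy above the reactant at its lowest located minimum at ωB97M-V/def2-TZVP//B3LYP-D3(BJ)/def2-SVP in the gas phase came out 7.1 kcal/mol too low.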